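`N#Cc1cccc([C@@H:8]2[CH:2]=[CH:6][O:3]2)c1>>N#Cc1cccc(/[CH:8]=[CH:2]\[CH:6]=[O:3])c1`

`C[Si](C)(C)[C@H:8]1[CH:2]=[CH:6][O:3]1>>C[Si](C)(C)/[CH:8]=[CH:2]\[CH:6]=[O:3]`

As drawn, from left to right, either reaction is a four-electron ring opening of a 2H-oxete.

Single change: the group on C8, a 3-cyanophenyl group in the 3-cyanophenyl member and a trimethylsilyl group in the trimethylsilyl member. Each reactant is a four-membered ring of C8, C2, C6 and O3. C8 carries one hydrogen and the varied group, and has single bonds to O3 and C2. C2 and C6 share the ring's double bond, and C6 has a single bond to O3. In the 3-cyanophenyl member, a carbon of the benzene ring is the atom attached to C8, and the cyano group stands meta to that attachment. In the trimethylsilyl member, a silicon atom bearing three methyl groups is attached to C8. Either way the group sits directly on C8, one end of the bond that breaks. In both reactions O3-C8 breaks, and no bond forms between atoms that were unbonded. O3-C6 rises to a double bond, C2-C8 rises to a double bond, and C6-C2 drops to a single bond. Each product is an open-chain unsaturated aldehyde: C6 is the aldehyde carbon, O3 its oxygen, and the varied group stays on C8, with the C2-C8 double bond drawn Z.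

All barriers here come from one level, B3LYP-D3(BJ)/def2-SVP, in the gas phase; either member's barrier starts from the reactant at its lowest located minimum; each structure is optimised at B3LYP-D3(BJ)/def2-SVP, and the harmonic frequencies are computed on it at the same level; no lower barrier is named where the two lie within 1.0 kcal/mol; for the free energies every molecule counts as an ideal gas at 1 atm and 298.15 K.

In electronic energy one finds a barrier of 24.9 kcal/mol for the 3-cyanophenyl member and of 23.8 kcal/mol for the trimethylsilyl member; between the two lies a gap of 1.1 kcal/mol, the trimethylsilyl member being the lower.

In free energy the barrier is 23.5 kcal/mol for the 3-cyanophenyl member and 22.5 kcal/mol for the trimethylsilyl member; at 1.0 kcal/mol apart the two are too close to call.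

The change from electronic energy to free energy moves the 3-cyanophenyl member's barrier by -1.4 kcal/mol and the trimethylsilyl member's by -1.3 kcal/mol: the gap (the trimethylsilyl member's barrier less the 3-cyanophenyl member's) goes from -1.1 kcal/mol to -1.0 kcal/mol and so moves by 0.1 kcal/mol.

Taking the counted pairs of the class together, 368 pairs of 264 reactions, the median size of a barrier's move is 1.9 kcal/mol, that of a gap's move 0.4 kcal/mol; 1.0 kcal/mol or less holds for eight of ten gaps; the order that is called in electronic energy, in 296 pairs, stands in free energy in 282, is turned round in none and is too close to call in 14; the count holds this pair too.

Where a further pair of the class comes in, take the gap in electronic energy as the estimate of the gap in free energy, usually to within 1.0 kcal/mol; against a gap's 0.4 kcal/mol, a barrier's own median move is 1.9 kcal/mol: twice as much or more; how true the harmonic treatment is lies outside these numbers.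

The gap of this pair moves by 0.1 kcal/mol, which lies within the 1.0 kcal/mol of eight in ten; the trimethylsilyl member has the lower barrier in electronic energy; in free energy the two are too close to call.

How often such an estimate holds was counted on some computed cases of the class; for further cases it may hold less often.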